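Start from the drawing: `c1cc(-c2c[cH:5][cH:9][cH:10][c:4]2[O:11][CH2:6][CH:7]=[CH2:3])co1>>C1=C(c2ccoc2)[C:4](=[O:11])[C@H:10]([CH2:3][CH:7]=[CH2:6])[CH:9]=[CH:5]1`. On the left, ring carbon C4 carries O11, and O11 carries the allyl chain C6, C7, C3. One ring neighbour of C4 is C10, which bears a hydrogen; the other neighbour bears the furan ring. On the right the allyl chain sits on C10, joined through C3, beside that same hydrogen, and O11 is a ketone oxygen on C4. The new bond C10-C3 forms and O11-C6 breaks. C4-O11 rises to a double bond, C6-C7 rises to a double bond, and C7-C3 drops to a single bond. As drawn, from left to right, this step is a Claisen-type [3,3]-sigmatropic rearrangement of an allyl vinyl or allyl aryl ether, sulfide or amine.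

A chemist planning this step has two plain questions. How high is the barrier, and how far does that number differ from one level of theory to the next? The saddle point, which has a chair shape, and the minima on both sides were optimised at B3LYP-D3(BJ)/def2-SVP; each other level is a single-point energy on those geometries. What follows is electronic energy at B3LYP-D3(BJ)/def2-SVP in the gas phase, with each barrier counted from the reactant at its lowest located minimum, wherever nothing else is named. The step carries a 31.1 kcal/mol barrier in electronic energy above the reactant at its lowest located minimum at B3LYP-D3(BJ)/def2-SVP in the gas phase. With the dispersion term left out, the step carries, on those geometries, a 34.9 kcal/mol barrier in electronic energy above the reactant at its lowest located minimum at B3LYP/def2-SVP//B3LYP-D3(BJ)/def2-SVP in the gas phase. Next in line comes a 34.6 kcal/mol barrier in electronic energy above the reactant at its lowest located minimum at PBE0-D3(BJ)/def2-SVP//B3LYP-D3(BJ)/def2-SVP in the gas phase. The other basis set on that method gives a 33.0 kcal/mol barrier in electronic energy above the reactant at its lowest located minimum at PBE0-D3(BJ)/def2-TZVP//B3LYP-D3(BJ)/def2-SVP in the gas phase. Last in this series stands a 37.6 kcal/mol barrier in electronic energy above the reactant at its lowest located minimum at ωB97X-D/def2-TZVP//B3LYP-D3(BJ)/def2-SVP in the gas phase.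

Now the other end of the path: where does the product stand against the reactant? The calculation has a reaction energy of 8.5 kcal/mol in electronic energy between the reactant and the product, each at its lowest located minimum at B3LYP-D3(BJ)/def2-SVP in the gas phase, and with the dispersion term left out it has, on the same geometries, a reaction energy of 8.3 kcal/mol in electronic energy between the reactant and the product, each at its lowest located minimum at B3LYP/def2-SVP//B3LYP-D3(BJ)/def2-SVP in the gas phase. Beside these stand a reaction energy of 8.1 kcal/mol in electronic energy between the reactant and the product, each at its lowest located minimum at PBE0-D3(BJ)/def2-SVP//B3LYP-D3(BJ)/def2-SVP in the gas phase and a reaction energy of 7.7 kcal/mol in electronic energy between the reactant and the product, each at its lowest located minimum at PBE0-D3(BJ)/def2-TZVP//B3LYP-D3(BJ)/def2-SVP in the gas phase. The remaining level shows a reaction energy of 7.2 kcal/mol in electronic energy between the reactant and the product, each at its lowest located minimum at ωB97X-D/def2-TZVP//B3LYP-D3(BJ)/def2-SVP in the gas phase.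

Back to the barrier, with each level set against the one that made the geometries. Take the dispersion term by itself: at B3LYP-D3(BJ)/def2-SVP, in electronic energy, the D3(BJ) dispersion term lowers the barrier, counted from the reactant at its lowest located minimum, by 3.8 kcal/mol. Going from B3LYP-D3(BJ)/def2-SVP to PBE0-D3(BJ)/def2-SVP//B3LYP-D3(BJ)/def2-SVP, in electronic energy in the gas phase, raises the barrier, counted from the reactant at its lowest located minimum, by 3.5 kcal/mol. With the other basis set, going from B3LYP-D3(BJ)/def2-SVP to PBE0-D3(BJ)/def2-TZVP//B3LYP-D3(BJ)/def2-SVP, in electronic energy in the gas phase, raises the barrier, counted from the reactant at its lowest located minimum, by 1.9 kcal/mol. For the remaining level, going from B3LYP-D3(BJ)/def2-SVP to ωB97X-D/def2-TZVP//B3LYP-D3(BJ)/def2-SVP, in electronic energy in the gas phase, raises the barrier, counted from the reactant at its lowest located minimum, by 6.5 kcal/mol.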